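`CCO[C:9](=[CH2:6])[N-:5][N+:3]#[C:1]c1ccccc1>>CCO[C:9]1=[N:5][N:3]=[C:1](c2ccccc2)[CH2:6]1`

`FC(F)[C:9](=[CH2:6])[N-:5][N+:3]#[C:1]c1ccccc1>>FC(F)[C:9]1=[N:5][N:3]=[C:1](c2ccccc2)[CH2:6]1`

The two reactions drawn here belong to one class: read from left to right, each is a 1,5-electrocyclisation of an N-vinyl nitrile imine.

Both reactions run along the same chain of five atoms, C6, C9, N5, N3 and C1, and in both a phenyl ring stands on C1. Each reactant is an open-chain nitrile imine: C1 is triply bonded to N3, which bears the positive formal charge; N3 is joined to N5, which bears the negative one; N5 is singly bonded to C9; and C9 is doubly bonded to the methylene carbon C6. The one new bond is C1-C6, which joins the two ends of the chain and closes the ring. No bond breaks as drawn. In the same step N5-C9 rises to a double bond, C9-C6 drops to a single bond, and C1-N3 drops to a double bond. The one group that differs stands on C9: the ethoxy member carries an ethoxy group there, attached through its oxygen, and the difluoromethyl member a difluoromethyl group, attached through its carbon. C9 is bonded to C6, an end of the new bond, and to N5. Each product is a neutral five-membered ring of three carbons and two adjacent nitrogens, with a methylene group between the two other carbons.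

Either member's barrier starts from the reactant at its lowest located minimum; the energies in both media rest on the geometries optimised in the gas phase; a gap is called only where it is larger than 1.0 kcal/mol; electronic energy and the level B3LYP-D3(BJ)/def2-SVP apply to every barrier here. In the gas phase one finds a barrier of 13.5 kcal/mol for the ethoxy member and of 18.2 kcal/mol for the difluoromethyl member; the ethoxy member's is the lower by 4.7 kcal/mol. The barriers in a conductor-like polarizable continuum model of toluene are 13.9 kcal/mol for the ethoxy member and 17.9 kcal/mol for the difluoromethyl member: the two lie 4.0 kcal/mol apart, and the ethoxy member has the lower barrier. Going from the gas phase to the conductor-like model of toluene, the barrier of the ethoxy member moves by +0.4 kcal/mol, that of the difluoromethyl member by -0.3 kcal/mol: the gap (the difluoromethyl member's barrier less the ethoxy member's) goes from +4.7 kcal/mol to +4.0 kcal/mol and so moves by 0.7 kcal/mol. Across 86 counted pairs of 59 reactions in this class, barriers move by 0.3 kcal/mol in the median, gaps by 0.2 kcal/mol, each taken without its sign; in eight of ten pairs the gap moves by 0.4 kcal/mol at most; 41 of the pairs have a gap that is called in the gas phase: in the conductor-like model of toluene the order is kept in 32 of these, turned round in none and too close to call in 9; the count takes in this pair too. When a further pair of the class is taken up, carry the gap over from the gas phase to the conductor-like model of toluene unchanged and allow 0.4 kcal/mol, which covers eight cases of ten; the barriers themselves move somewhat further: 0.3 kcal/mol in the median against 0.2 kcal/mol, less than twice as far; what is counted is what the change of medium does to a pair's gap, not the error of the continuum model. Here the gap moves by 0.7 kcal/mol, which is beyond the allowance of 0.4 kcal/mol; the pair's order holds: the ethoxy member has the lower barrier in the gas phase and in the conductor-like model of toluene.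

How often such an estimate holds was counted on some computed cases of the class; for further cases it may hold less often.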